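The bonds to be made in `c1csc([C:9]#[N+:2][O-:3])c1.CS[C:1]#[CH:6]>>CS[c:1]1[c:9](-c2cccs2)[n:2][o:3][cH:6]1` are C9-C1 and O3-C6, and none is drawn as breaking. As drawn, from left to right, this step is a 1,3-dipolar cycloaddition of a nitrile oxide to an alkyne. Partner A is `[O-:3][N+:2]#[C:9]c1cccs1`, which bears N2, O3 and C9, and partner B is `[CH:6]#[C:1]SC`, which bears C1 and C6.

Reading the structures, C9 and O3 are the two ends of the reacting chain of partner A, with N2 between them, and C1 and C6 are the two alkyne carbons of partner B. The thiophene ring is bonded to C9, the methylsulfanyl group is bonded to C1, and C6 carries a hydrogen. The ring of the product holds five atoms: C1, C9, N2, O3 and C6. At the saddle point, how long are the two new contacts, how far has each bond come, and does one of them stand further on than the other?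

The saddle point has a single imaginary frequency of 413i cm-1. Its structure shows lengths of 2.29 Å for C9-C1 and 2.23 Å for O3-C6 at the transition state. The new ring closes with C9-C1 measuring 1.45 Å at the product end of the path and O3-C6 measuring 1.35 Å. By bond order is meant the Wiberg bond order in the IAO basis, by charge the IAO charge, at B3LYP-D3(BJ)/def2-SVP. The saddle point carries a C9-C1 bond order of 0.23 at the transition state and an O3-C6 bond order of 0.23. O3-C6 and C9-C1 are about equally far along at the transition state, and the same structure has a synchronicity of 1.00 at the transition state. On average the two forming bonds stand at 20% of their change in bond order at the transition state, and the transition state is early. The links already present in the partners show a C9-N2 bond order of 2.06 at the transition state, an N2-O3 bond order of 1.42 and a C1-C6 bond order of 2.52. As for the course of the whole path, along the path the bonds change in one stage.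

Which pairing of frontier orbitals lies closer? The gap from the HOMO of partner B to the LUMO of partner A at B3LYP-D3(BJ)/def2-SVP, 4.5 eV, is smaller than the gap from the HOMO of partner A to the LUMO of partner B at B3LYP-D3(BJ)/def2-SVP, 6.2 eV.

What does it cost to bend each partner into shape, and what comes back once they interact? For the energies, unless something else is named, barriers are counted from the complex of the two partners and given in free energy (harmonic, 1 M), in the gas phase, at ωB97M-V/def2-TZVP//B3LYP-D3(BJ)/def2-SVP. The electronic distortion energy of partner B at B3LYP-D3(BJ)/def2-SVP in the gas phase, 6.6 kcal/mol, is smaller than that of partner A, 16.5 kcal/mol. The 16.5 kcal/mol of electronic energy to distort partner A, the 6.6 kcal/mol of electronic energy to distort partner B and the electronic interaction energy of -14.0 kcal/mol between them add up to the barrier of 9.1 kcal/mol in electronic energy above the separated molecules at B3LYP-D3(BJ)/def2-SVP in the gas phase.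

How high is the climb from the complex? The calculation gives a 20.8 kcal/mol barrier at ωB97M-V/def2-TZVP//B3LYP-D3(BJ)/def2-SVP in the gas phase, in free energy (harmonic, 1 M), above the complex of the two partners. And where does the step end? The path closes with a -68.7 kcal/mol reaction energy at ωB97M-V/def2-TZVP//B3LYP-D3(BJ)/def2-SVP in the gas phase, in free energy (harmonic, 1 M), between the minima at the two ends of the path.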